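`[CH2:6]=[N+:8]=[N-:1].N#CC[C:2]#[CH:9]`

Five atoms make up the ring in which the bonds change: C6, N8 and N1 of the diazo compound, C9 and C2 of the alkyne. The reaction as drawn is `[CH2:6]=[N+:8]=[N-:1].N#CC[C:2]#[CH:9]>>N#CC[C:2]1=[CH:9][N:1]=[N:8][CH2:6]1`. The step drawn here, read from left to right, is a 1,3-dipolar cycloaddition of a diazo compound to an alkyne.

Two bonds form, C6-C2 and N1-C9, and they close the ring. C6-N8 drops to a single bond. C2-C9 drops to a double bond. The cyano group stays on the methylene carbon attached to C2, away from the drawn bond changes.

One saddle point lies between the two sides of this arrow. How high is it, in which kind of energy, and counted from what? The count starts from one convention. What follows is electronic energy at ωB97M-V/def2-TZVP on geometries from B3LYP-D3(BJ)/def2-SVP in the gas phase, with each barrier counted from the separated molecules, wherever nothing else is named. In these terms the calculation finds a barrier that comes to 14.8 kcal/mol above the separated molecules, in electronic energy at ωB97M-V/def2-TZVP//B3LYP-D3(BJ)/def2-SVP in the gas phase.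

What does zero-point energy make of that number? With zero-point energy the step has a barrier that comes to 16.4 kcal/mol above the separated molecules, in electronic energy with zero-point energy at ωB97M-V/def2-TZVP//B3LYP-D3(BJ)/def2-SVP in the gas phase.

And the enthalpy? The enthalpy of activation is the difference in enthalpy between the transition state and the starting molecules. For this ring closure the calculation has a barrier that comes to 15.6 kcal/mol above the separated molecules, in enthalpy at ωB97M-V/def2-TZVP//B3LYP-D3(BJ)/def2-SVP in the gas phase.

What does free energy make of the same saddle point? In the harmonic treatment the step has a barrier that comes to 27.4 kcal/mol above the separated molecules, in free energy (harmonic, 1 atm) at ωB97M-V/def2-TZVP//B3LYP-D3(BJ)/def2-SVP in the gas phase. With the low modes treated after Grimme, the step shows a barrier that comes to 27.8 kcal/mol above the separated molecules, in free energy (low modes after Grimme, 1 atm) at ωB97M-V/def2-TZVP//B3LYP-D3(BJ)/def2-SVP in the gas phase.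

Which standard state stands behind these values? With a molar standard state, the harmonic treatment brings a barrier that comes to 25.5 kcal/mol above the separated molecules, in free energy (harmonic, 1 M) at ωB97M-V/def2-TZVP//B3LYP-D3(BJ)/def2-SVP in the gas phase. The same standard state, with the low modes after Grimme, brings a barrier that comes to 25.9 kcal/mol above the separated molecules, in free energy (low modes after Grimme, 1 M) at ωB97M-V/def2-TZVP//B3LYP-D3(BJ)/def2-SVP in the gas phase.

From where is the barrier counted? How far apart do the two possible zeros lie? Counted from the complex of the two partners the barrier in electronic energy at B3LYP-D3(BJ)/def2-SVP in the gas phase is 4.9 kcal/mol higher than counted from the separated molecules. One caution: in a basis of this size each partner borrows the other's basis functions once the two are close, which lowers the complex and the transition state by a few kcal/mol against the separated molecules (basis-set superposition).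

Back with the convention of the opening, the second zero brings a barrier that comes to 18.4 kcal/mol above the complex of the two partners, in electronic energy at ωB97M-V/def2-TZVP//B3LYP-D3(BJ)/def2-SVP in the gas phase. The same zero, in free energy, brings a barrier that comes to 20.9 kcal/mol above the complex of the two partners, in free energy (low modes after Grimme, 1 atm) at ωB97M-V/def2-TZVP//B3LYP-D3(BJ)/def2-SVP in the gas phase.

Where does the step lead? The path has a -54.1 kcal/mol reaction energy between the minima at the two ends of the path, in electronic energy at ωB97M-V/def2-TZVP//B3LYP-D3(BJ)/def2-SVP in the gas phase. The geometry level gives a -50.8 kcal/mol reaction energy between the minima at the two ends of the path, in electronic energy at B3LYP-D3(BJ)/def2-SVP in the gas phase.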